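On the left of `C=C[C:4]#[N+:5][O-:1].C[C@H](Br)[CH:2]=[O:9]>>C=C[C:4]1=[N:5][O:1][C@H:2]([C@H](C)Br)[O:9]1`, a vinyl group sits on C4 of the nitrile oxide, and a carbon bearing bromine and a methyl group sits right next to C2, the aldehyde carbon. The step drawn here, read from left to right, is a 1,3-dipolar cycloaddition of a nitrile oxide to a carbonyl group. The nitrile oxide, `C=C[C:4]#[N+:5][O-:1]`, is a short open chain running from the vinyl group through C4 and N5 to O1. It has a triple bond at C4-N5, a formal plus charge on N5 and a formal minus charge on O1. The aldehyde, `C[C@H](Br)[CH:2]=[O:9]`, brings its carbonyl group, a double bond at O9-C2, and carries a drawn stereocentre on the carbon beside C2. The product, `C=C[C:4]1=[N:5][O:1][C@H:2]([C@H](C)Br)[O:9]1`, is a single molecule built on a five-membered ring of two carbons, two oxygens and one nitrogen: C4, N5, O1, C2 and O9. Two bonds are new in it. C4-O9 forms between the nitrile oxide carbon and the carbonyl oxygen, and O1-C2 forms between the nitrile oxide oxygen and the carbonyl carbon. No pair of bonded atoms comes apart, but two π bonds are gone: O9-C2 drops to a single bond, and C4-N5 is drawn as a double bond on the product side. The product carries no formal charges. C2 is a new stereocentre, drawn with a defined configuration. Everything here is at B3LYP-D3(BJ)/def2-SVP in the gas phase, the geometries and harmonic frequencies too; for both reaction energies the reactant side's energy is taken off the product side's: a difference between the separate, relaxed molecules of the two sides; throughout this class two molecules become one. The electronic reaction energy of this step, -35.2 kcal/mol, becomes -31.0 kcal/mol with zero-point energy: the correction amounts to +4.2 kcal/mol. The correction is a change in zero-point energy, the energy that every vibration keeps even at absolute zero: where two molecules join, part of their translation and rotation turns into new vibrations, which add to the product side's zero-point energy. For the 22,029 computed steps of whatever class in which two molecules become one, the largest with 28 non-hydrogen atoms, the middle one of the corrections is +4.5 kcal/mol; four in five stay between +3.4 kcal/mol and +5.6 kcal/mol; so a step of no known class is estimated by its electronic reaction energy plus 4.5 kcal/mol, with 1.1 kcal/mol as the margin. That count is mostly of cycloadditions, though, and a whole class of any kind can lie outside its margin. Within the class, over 73 counted steps, the correction has its median at +3.8 kcal/mol; +3.1 kcal/mol to +4.8 kcal/mol holds four of five; the step told here stands inside that range. The class's rule gives a further step's reaction energy with zero-point energy as its electronic reaction energy plus 3.8 kcal/mol, give or take 1.0 kcal/mol (how far that range reaches from its median); it is the correction's spread that the margin measures: how accurate the reaction energy is at this level is another matter. For this step the count of molecules alone leads to -30.7 kcal/mol, the calculation to -31.0 kcal/mol: a gap of 0.3 kcal/mol, inside the count's margin of 1.1 kcal/mol. The class's rule on this step: -35.2 kcal/mol plus 3.8 kcal/mol gives -31.4 kcal/mol, 0.4 kcal/mol from the computed -31.0 kcal/mol, inside the class's margin of 1.0 kcal/mol; on this step the rule by the count of molecules is the closer of the two. On the same geometries the more reliable ωB97M-V/def2-TZVP gives this step an electronic reaction energy of -43.2 kcal/mol.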